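`FC(F)(F)[C:7]#[N+:8][O-:9].O=C[C:1](Cl)=[CH2:2]`

Two bonds have to be made here, C7-C1 and O9-C2, and nothing is cut outright. The partners are `FC(F)(F)[C:7]#[N+:8][O-:9]`, which carries a trifluoromethyl group on C7 and a formal negative charge on O9, and `O=C[C:1](Cl)=[CH2:2]`, an alkene whose C1 bears both a chlorine and an aldehyde group while C2 is a plain methylene end. The product is `O=C[C@@:1]1(Cl)[C:7](C(F)(F)F)=[N:8][O:9][CH2:2]1`. In it C7 is joined to C1 and O9 to C2, so a five-membered ring closes, made up of C1, C7, N8, O9 and C2. As drawn, C7-N8 drops to a double bond and C1-C2 drops to a single bond. C1 ends up as a carbon with four different neighbours, holding the chlorine, the aldehyde group and two ring bonds.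

That is what the drawings tell a bench chemist. What they leave open is worth putting as questions. How high is the barrier? Where along the way does the top of the hill lie? How far have the two new bonds come at that point, and does one of them run ahead of the other? Does the path pause anywhere?

Two conventions are needed before any number goes in. On the energies, energies are given in electronic energy at B3LYP-D3(BJ)/def2-SVP in the gas phase, unless something else is named, and a barrier is counted from the complex of the two partners. On the bonds, bond orders are Wiberg bond orders in the IAO basis.

I start at the reactant end and look at the two gaps that must close, from C7 across to C1 and from O9 across to C2. In the calculation, at 2% of the stretch of the path in which the bonds change the electronic energy at B3LYP-D3(BJ)/def2-SVP in the gas phase is 7.8 kcal/mol above the complex of the two partners, with C7-C1 at 2.60 Å (bond order 0.05), O9-C2 at 2.51 Å (0.06).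

The next thing to look for is the saddle point, where the reacting atoms form a ring of five atoms, with the aldehyde carbonyl group s-cis to the C1-C2 double bond. For its place, the transition state lies at 36% of the stretch of the path in which the bonds change. Judged by how far the bond changes have come, the transition state is early. Reaching it costs a barrier in electronic energy above the complex of the two partners at B3LYP-D3(BJ)/def2-SVP in the gas phase that comes to 15.4 kcal/mol. A single-point check on the same geometry yields a barrier in electronic energy above the complex of the two partners at ωB97M-V/def2-TZVP//B3LYP-D3(BJ)/def2-SVP in the gas phase that comes to 17.5 kcal/mol.

Now to the two new bonds and their relative progress. The computed bond orders say that at the transition state, O9-C2 and C7-C1 are about equally far along. Further on, C7-C1 is half changed at 52% of the stretch of the path in which the bonds change, and O9-C2 is half changed at 52% of that stretch. As to any pause on the way, the path runs in one stage.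

What remains is the product side of the hill. The things to watch there are again the two distances and their bond orders, now with the ring closing around C1, C7, N8, O9 and C2. On that side at 75% of the stretch of the path in which the bonds change the electronic energy at B3LYP-D3(BJ)/def2-SVP in the gas phase is 5.7 kcal/mol below the complex of the two partners, with C7-C1 at 1.80 Å (bond order 0.77), O9-C2 at 1.84 Å (0.70).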